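What can be read from `C[N+:3](=[CH2:8])[N-:9]C(=O)C(F)(F)F.N#CC[CH:7]=[CH2:2]>>C[N:3]1[CH2:8][CH2:2][C@@H:7](CC#N)[N:9]1C(=O)C(F)(F)F` alone? The forecaster reasoned that the trifluoroacetyl group on N9 would pull electron density off that nitrogen and leave it a weak nucleophile. It concluded that the dipole as a whole would be electron-poor. The forecaster thought C8 would be the most electrophilic site.

As drawn, from left to right, this step is a 1,3-dipolar cycloaddition of an azomethine imine to an alkene.

Partner A is `[CH2:8]=[N+:3](C)[N-:9]C(=O)C(F)(F)F`, which bears N3, C8 and N9, and partner B is `[CH2:2]=[CH:7]CC#N`, which bears C2 and C7.

The drawing settles the bookkeeping. C8-C2 and N9-C7 form, C8-N3 drops to a single bond, and C2-C7 drops to a single bond. The product holds a five-membered ring of N3, C8, C2, C7 and N9, with the cyanomethyl group on C7.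

The forecaster judged that group only mildly withdrawing through its saturated carbon, and it reasoned that the alkene would behave almost like an unactivated terminal olefin. It expected C8-C2 to be the shorter of the two forming bonds at the saddle point. N9-C7 was thought to be the longer, because it would join a weak nucleophile to the substituted carbon. The forecaster judged the dipole and the alkene poorly matched, and it reasoned that the lost pi bonds would be only partly repaid at the saddle point. It inferred a figure for the barrier from that. The forecaster pictured the forming bonds still long and the ring unclosed. It judged the transition state central because one bond would already be developed.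

What has to be known first is the height of the climb, and that needs a convention: what follows is electronic energy at ωB97X-D/def2-TZVP on geometries from B3LYP-D3(BJ)/def2-SVP in the gas phase, with each barrier counted from the separated molecules, wherever nothing else is named. The path computed for this step runs through the endo saddle point, though the exo one is lower in energy. With the saddle point and the minima on both sides kept as optimised at B3LYP-D3(BJ)/def2-SVP, the barrier in electronic energy above the separated molecules in the gas phase comes to 2.6 kcal/mol at B3LYP-D3(BJ)/def2-SVP, 11.4 kcal/mol at B3LYP/6-31G(d), 11.4 kcal/mol at M06-2X/def2-TZVP and 10.8 kcal/mol at ωB97X-D/def2-TZVP. The blind forecast of 22.0 kcal/mol for the barrier in electronic energy above the separated molecules at ωB97X-D/def2-TZVP//B3LYP-D3(BJ)/def2-SVP in the gas phase came out 11.2 kcal/mol too high.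

Is there one saddle point on the way, or more? The optimised structure carries a single imaginary frequency of 352i cm-1, and the path has a single stage.

Where does the energy of the climb go? The 16.4 kcal/mol of electronic energy to distort partner A, the 9.2 kcal/mol of electronic energy to distort partner B and the electronic interaction energy of -23.0 kcal/mol between them add up to the barrier of 2.6 kcal/mol in electronic energy above the separated molecules at B3LYP-D3(BJ)/def2-SVP in the gas phase.

Which frontier gap is the narrower? The gap from the HOMO of partner B to the LUMO of partner A at B3LYP-D3(BJ)/def2-SVP, 5.4 eV, is smaller than the gap from the HOMO of partner A to the LUMO of partner B at B3LYP-D3(BJ)/def2-SVP, 6.5 eV.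

And how does the step end? It closes with a reaction energy of -45.6 kcal/mol between the separate, relaxed molecules of the two sides, in electronic energy at ωB97X-D/def2-TZVP//B3LYP-D3(BJ)/def2-SVP in the gas phase.

Next come the lengths, one bond at a time. The saddle point shows C8-C2 at 2.13 Å at the transition state. The forecast of 2.15 Å for C8-C2 came out 0.02 Å too long, which counts as a hit.

The other new contact appears as N9-C7 at 2.32 Å. The forecast of 2.45 Å for N9-C7 came out 0.13 Å too long, which counts as a hit.

For scale, the path ends with C8-C2 at 1.53 Å at the product end of the path and N9-C7 at 1.49 Å.

A second measure comes in here: the bond orders are of Wiberg's kind, in the IAO basis, at B3LYP-D3(BJ)/def2-SVP. The saddle point has a bond order of 0.41 for C8-C2 at the transition state and a bond order of 0.26 for N9-C7. Beside them stand a bond order of 1.39 for C8-N3 and a bond order of 1.53 for C2-C7.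

What do the forming bonds come to as shares of their whole change? C8-C2 stands at 41% of its change in bond order, and N9-C7 stands at 27% of its change in bond order. The two forming bonds have made 34% of their change in bond order on average. The two forming bonds come with a synchronicity of 0.80 at the transition state.

The blind forecast that the transition state would be central does not hold: this is an early transition state.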